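`OCc1n[nH][cH:5][n:4]1`

N4-H5, to be made, and C5-H5, to be broken, are the two bonds of the step `OCc1n[nH][cH:5][n:4]1>>OCc1n[nH][c-:5][nH+:4]1`. A hydrogen-nitrogen bond forms and a carbon-hydrogen bond breaks: this pattern the step shares with the other members of its class, steps that start from one molecule, all from two public data sets, all recomputed alike. Membership goes by the changing bonds and by which of them share an atom, not by what else the molecule bears; the largest member has 9 non-hydrogen atoms.

What is the starting molecule? It is a triazole: a five-membered ring of two carbons and three nitrogens, with a hydroxymethyl group on one ring carbon and a hydrogen on one ring nitrogen.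

Where do the reacting atoms stand in that ring? C5 is the other ring carbon. It is bonded to N4, to the ring nitrogen that carries a hydrogen, and to H5. N4 is bonded to C5 and to the ring carbon that bears the hydroxymethyl group, and it carries neither hydrogen nor formal charge. The two reacting atoms are neighbours in the ring, and H5 passes from one to the other.

What is new in the product? N4 now bears the former H5 and a formal positive charge. C5 now bears no hydrogen and a formal negative charge. The two charges stand on adjacent ring atoms, and the molecule as drawn carries no net charge.

Geometries from B3LYP-D3(BJ)/def2-SVP; on them electronic energies in the gas phase, barriers from the minimum at the reactant end of the path.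

Between B3LYP-D3(BJ)/def2-SVP and ωB97M-V/def2-TZVP this step's barrier moves by -1.2 kcal/mol: from 74.8 kcal/mol to 73.6 kcal/mol. The 223 steps of its class computed alike show -0.8 kcal/mol in the median for that change, eight of ten between -2.2 kcal/mol and +1.9 kcal/mol: this step lies inside that span.

The class's median move, -0.8 kcal/mol, is smaller than the allowance, so it is the allowance that counts; for a next step computed alike expect the barrier at ωB97M-V/def2-TZVP within 2.7 kcal/mol of its barrier at B3LYP-D3(BJ)/def2-SVP plus the class's median: the sum lay that near in eight of ten or more of the steps counted. This step's own barriers, 74.8 kcal/mol at B3LYP-D3(BJ)/def2-SVP and 73.6 kcal/mol at ωB97M-V/def2-TZVP, differ by 1.2 kcal/mol; once the median is added the distance is 0.4 kcal/mol (the sum: 74.0 kcal/mol): within the allowance. This step belongs to the 223 steps counted.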